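`CC(C)(C)O[C:2]([O:5][CH2:3][CH:9]=[CH2:7])=[CH2:6]`

The one thing we change is the group on C2: tert-butoxy in `[CH2:7]=[CH:9][CH2:3][O:5][C:2](=[CH2:6])OC(C)(C)C`, 4-methylphenyl in `[CH2:7]=[CH:9][CH2:3][O:5][C:2](=[CH2:6])c1ccc(C)cc1`. Everything else on the board stays as it is: C2 still carries its methylene end C6, and O5 still carries the allyl chain C3, C9, C7.

Let us walk round the step, drawn here for the tert-butoxy member: `CC(C)(C)O[C:2]([O:5][CH2:3][CH:9]=[CH2:7])=[CH2:6]>>CC(C)(C)O[C:2](=[O:5])[CH2:6][CH2:7][CH:9]=[CH2:3]`. The 4-methylphenyl member carries the same labels. C6-C7 forms. O5-C3 breaks. C2-O5 rises to a double bond, and so does C3-C9. C6-C2 drops to a single bond, and so does C9-C7. The reacting atoms C2, O5, C3, C9, C7 and C6 make a ring of six atoms at the transition state, a boat in each member.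

Now look at where our group stands: on C2 itself, a reacting atom whose double bond moves from C6 to O5. One atom along from C2 we find C6, which takes up the new bond, and O5, which gives up the old one. What does this change do to the barrier? What do the forming and the breaking bond look like at each transition state? And where does each step end?

We begin with the energies. Throughout, barriers are counted from the reactant at its lowest located minimum; unless something else is named they are given in electronic energy, in the gas phase, at ωB97M-V/def2-TZVP//B3LYP-D3(BJ)/def2-SVP. From the 4-methylphenyl member to the tert-butoxy member the barrier in electronic energy above the reactant at its lowest located minimum at ωB97M-V/def2-TZVP//B3LYP-D3(BJ)/def2-SVP in the gas phase goes down by 6.5 kcal/mol, from 34.2 kcal/mol to 27.7 kcal/mol.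

Now we go to the two transition states, and for that we need one definition: by bond order is meant the Wiberg bond order in the IAO basis, at B3LYP-D3(BJ)/def2-SVP. We take the new bond to begin with, the one that starts at C6. How long is it in each member? C6-C7 at the transition state of the 4-methylphenyl member, 2.39 Å, is shorter than that bond at the transition state of the tert-butoxy member, 2.53 Å. And how far has it come? C6-C7 has made 30% of its change in bond order at the transition state of the 4-methylphenyl member, and C6-C7 has made 25% of its change in bond order at the transition state of the tert-butoxy member.

Then we turn to the bond that breaks at O5, the other neighbour of C2. O5-C3 at the transition state of the 4-methylphenyl member, 1.93 Å, is longer than that bond at the transition state of the tert-butoxy member, 1.88 Å. On its progress, the share of its change in bond order that O5-C3 has made at the transition state of the 4-methylphenyl member, 54%, and that at the transition state of the tert-butoxy member, 50%, are about the same.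

Let us set the two bonds against each other inside each member. At the transition state of the 4-methylphenyl member, C6-C7 is less advanced than O5-C3. In the other member, O5-C3 is further along than C6-C7 at the transition state of the tert-butoxy member. Where does each saddle point stand on its path? The transition state of the 4-methylphenyl member is central, and the transition state of the tert-butoxy member is early.

Now we go to the far end of the step. Each product has O5 doubly bonded to C2, and the chain from C6 ends in the double bond between C9 and C3. The tert-butoxy member ends as an ester, the 4-methylphenyl member as a ketone. The calculation compares the two ends directly: the reaction energy in electronic energy between the separate, relaxed molecules of the two sides at ωB97M-V/def2-TZVP//B3LYP-D3(BJ)/def2-SVP in the gas phase for the tert-butoxy member, -36.4 kcal/mol, is lower than that for the 4-methylphenyl member, -21.3 kcal/mol.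

The method that produced the geometries has barriers of its own, and we write them beside the earlier pair: the barrier in electronic energy above the reactant at its lowest located minimum at B3LYP-D3(BJ)/def2-SVP in the gas phase for the tert-butoxy member, 22.5 kcal/mol, is lower than that for the 4-methylphenyl member, 28.6 kcal/mol.

Does the C6-C7 distance at the transition state go along with the barrier here?

In this pair the lower barrier in electronic energy above the reactant at its lowest located minimum at ωB97M-V/def2-TZVP//B3LYP-D3(BJ)/def2-SVP in the gas phase goes with the longer C6-C7 distance at the transition state.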